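Start with what is drawn. The reactant `C[C:7]1=[N:3][C:4](O)=[CH:1][CH2:8]1` is a five-membered ring. C7 carries a methyl group and is double-bonded to N3. C4 carries a hydroxyl group and sits between N3 and C1, with a double bond to C1. C8 is the only saturated ring carbon, a methylene joined to C1 and to C7. The product `C[C-:7]=[N+:3]=[C:4](O)[CH:1]=[CH2:8]` is an open chain with a positive charge drawn on N3 and a negative charge on C7.

The bond list is short. C8-C7 breaks, and that opens the ring. C8-C1 rises to a double bond, which leaves C8 as a terminal methylene end. C4-C1 drops to a single bond. C4-N3 rises to a double bond, so N3 ends up with a double bond on each side. The reacting atoms form a ring of five atoms at the transition state.

What would one expect from these structures alone? The forecaster reasoned that the electrons reorganise over the whole ring in one continuous motion as the sigma bond stretches, so it expected a path without any stop on the way. The forecaster argued that opening a neutral ring to a chain with separated charges should cost a great deal of energy. It reasoned that the barrier would have to cover that cost plus whatever the reverse closure needs. The forecaster thought that the hydroxyl group on C4 and the methyl group on C7 would help the open form somewhat, but that they could not offset the price of unmaking the sigma bond. The forecaster concluded that the transition state should look like the open chain.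

Now along the path, with two conventions set down. On energies, energies are given in electronic energy at B3LYP-D3(BJ)/def2-SVP in the gas phase, unless something else is named, and a barrier is counted from the minimum at the reactant end of the path. On bonding, by bond order is meant the Wiberg bond order in the IAO basis.

The bond to watch is the one that opens the ring. 24% into the stretch of the path in which the bonds change, the electronic energy at B3LYP-D3(BJ)/def2-SVP in the gas phase stands at 36.4 kcal/mol above the minimum at the reactant end of the path; C8-C7 is 1.95 Å long (bond order 0.81).

Where does the top of the climb sit on this stretch? The calculation says that the transition state comes at 67% of the stretch of the path in which the bonds change. The calculation gives for the top a barrier of 57.7 kcal/mol in electronic energy above the minimum at the reactant end of the path at B3LYP-D3(BJ)/def2-SVP in the gas phase. Single-point energies on the same geometries give a barrier of 63.6 kcal/mol in electronic energy above the minimum at the reactant end of the path at ωB97M-V/def2-TZVP//B3LYP-D3(BJ)/def2-SVP in the gas phase. On the height: the blind forecast of 50.0 kcal/mol for the barrier in electronic energy above the minimum at the reactant end of the path at B3LYP-D3(BJ)/def2-SVP in the gas phase came out 7.7 kcal/mol too low. On the position: the blind forecast that the transition state would be late holds: judged by how far the bond changes have come, the transition state is late.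

What remains is the product end of the stretch, where the thing to check is what is left between the methylene end and C7. 100% into the stretch of the path in which the bonds change, the electronic energy at B3LYP-D3(BJ)/def2-SVP in the gas phase stands at 54.2 kcal/mol above the minimum at the reactant end of the path; C8-C7 is 2.89 Å long (bond order 0.13). On the course of the path as a whole: the blind forecast that the path would run in one stage holds: the path runs in one stage.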